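`Cc1cc(C#N)cc(C)c1Oc1nc(Nc2ccc(C#N)cc2)ncc1/C=C/C(=O)[N:3]1[CH2:1][CH2:6][N:7]([CH:5]=[O:8])[CH2:4][CH2:2]1`

On both sides of this step the same framework stays in place: the central pyrimidine, its ether link to the cyanophenyl ring bearing methyl groups, its amino link to the other cyanophenyl ring, and the alkene that runs from the pyrimidine to the amide carbonyl on N3. You asked what moves when this molecule changes shape, and the answer sits at the far end of that chain. Here is the molecule: `Cc1cc(C#N)cc(C)c1Oc1nc(Nc2ccc(C#N)cc2)ncc1/C=C/C(=O)[N:3]1[CH2:1][CH2:6][N:7]([CH:5]=[O:8])[CH2:4][CH2:2]1`

No bond forms or breaks: this is a piperazine ring moving out of its chair. Take the ring atom by atom: it runs C2-C4-N7-C6-C1-N3 and closes through the bond from N3 back to C2. The energies and coordinates were produced by the neural network potential OrbMol v2. N3 is the ring nitrogen that carries the acyl group, and the carbonyl of that amide and the alkene behind it lie outside the ring. N7, across the ring, carries a formyl group, with C5 bonded to N7 and O8 doubly bonded to C5. C1, C2, C4 and C6 are plain methylene carbons.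

The drawing leaves these matters open. What shape does the ring reach? How far does it pucker on the way? Does N3 stay nearly planar as the ring folds? Does the formyl group stay flat against N7? And what does the whole move cost?

The ring sets out as a chair and finishes as a twist-boat. In the chair the ring's puckering amplitude is 0.54 Å, at the top of the barrier 0.56 Å, in the twist-boat 0.76 Å. The sum of the three bond angles at N3 reads 350° at the top of the barrier, against about 355° in the chair and about 350° in the twist-boat. The tilt about N7-C5, counted from flat, measures about 5° at the top of the barrier. The potential approximates ωB97M-V in def2-TZVPD.

Now for the cost. Energies are gas-phase electronic energy, measured from the first minimum. The path crosses a saddle point 7.7 kcal/mol above the start. The path was traced from one initial conformer. The step ends 2.8 kcal/mol above its start, which leaves a barrier of 4.9 kcal/mol for the way back. Other ways out of this chair, and the other chair, were not computed.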